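In `C[CH:8]=[N+:4]=[N-:9].C/[CH:7]=[N:3]/c1ccc(Cl)cc1>>C[C@H:8]1[N:4]=[N:9][N:3](c2ccc(Cl)cc2)[C@@H:7]1C` two bonds have to be made, C8-C7 and N9-N3, and none breaks outright: C8-N4 drops to a single bond, and C7-N3 drops to a single bond. As drawn, from left to right, this step is a 1,3-dipolar cycloaddition of a diazo compound to an imine. The diazo partner, `C[CH:8]=[N+:4]=[N-:9]`, is diazoethane, a chain of three atoms, C8, N4 and N9, drawn with two double bonds, a formal positive charge on the inner atom N4 and a formal negative charge on the terminal atom N9. C8 carries a methyl group and one hydrogen. The imine, `C/[CH:7]=[N:3]/c1ccc(Cl)cc1`, has its double bond between C7 and N3. C7 carries a methyl group and one hydrogen, and N3 carries a phenyl ring with a chlorine atom para to the nitrogen. As drawn, the methyl group and the aryl ring stand on opposite sides of that double bond. Each end of the three-atom chain finds a partner in the imine: carbon C8 joins carbon C7, and the terminal nitrogen N9 joins the aryl-bearing nitrogen N3. N4-N9 is drawn as a double bond on both sides of the arrow. No atom leaves and no hydrogen moves, so the product holds every atom of the two reactants. New in it is a five-membered ring that carries no formal charges, with three adjacent nitrogens and two adjacent carbons; N3 now has three single bonds, and C7 and C8 are stereocentres, each bearing a methyl group and a hydrogen.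
The geometries come from B3LYP-D3(BJ)/def2-SVP; the barriers, electronic energies in the gas phase, count from the separated molecules. Between B3LYP-D3(BJ)/def2-SVP and B3LYP-D3(BJ)/def2-TZVP this step's barrier moves by +2.5 kcal/mol: from 11.4 kcal/mol to 13.9 kcal/mol. Over 46 steps of the class, computed alike, that change has a median of +3.2 kcal/mol; its middle eight tenths run from +2.3 kcal/mol to +4.9 kcal/mol: this step lies inside that span. For a next step of this class computed alike: add the class's median to the barrier at B3LYP-D3(BJ)/def2-SVP and allow for 1.7 kcal/mol: in eight of ten or more of these steps the sum lay that near the barrier at B3LYP-D3(BJ)/def2-TZVP. For this step too the sum came within the allowance: 14.6 kcal/mol, 0.7 kcal/mol from its barrier at B3LYP-D3(BJ)/def2-TZVP; with nothing added the two barriers lie 2.5 kcal/mol apart; this step is itself among the 46 steps counted.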